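The forecaster could see the drawn structures and the bonds that change, and it could see no number of the calculation. The step as drawn is `[H]/N=[C:3](\[C:4](N)=[CH:5]/C)[N:9](C)C>>[H]/N=[C:3]1\[C-:4](N)[C@@H:5](C)[N+:9]1(C)C`. N9 carries two methyl groups and is bonded to C3, which also bears the imine nitrogen. C4 bears an amino group and is double-bonded to C5, which carries a methyl group. In the step N9-C5 forms and none of the drawn bonds breaks, while C4-C5 drops to a single bond. The new bond closes a four-membered ring of C3, C4, C5 and N9, with a formal positive charge on N9 and a formal negative charge on C4.

The forecaster reasoned that N9 would be a poor nucleophile because its lone pair was delocalized through C3. It thought that N9 would have to pay to pull out of that conjugation and pyramidalize toward C5. It also reasoned that C5 would be a poor electrophile because the alkene carried an amino group and a methyl group. The forecaster judged that pushing electron density onto C4 would be uphill. It argued that closing a four-membered ring would impose an awkward approach. The forecaster assumed that a product with full charge separation would lie far above the reactant. It concluded that all these costs would add to the barrier. A saddle point resembling the product was expected, with the ring nearly closed and the carbanion largely developed.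

Unless something else is named, an energy here is an electronic energy at M06-2X/def2-TZVP on geometries from B3LYP-D3(BJ)/def2-SVP in the gas phase, and a barrier is counted from the minimum at the reactant end of the path. The step carries a 43.8 kcal/mol reaction energy in electronic energy between the minima at the two ends of the path at M06-2X/def2-TZVP//B3LYP-D3(BJ)/def2-SVP in the gas phase. The calculation gives a 64.4 kcal/mol barrier in electronic energy above the minimum at the reactant end of the path at M06-2X/def2-TZVP//B3LYP-D3(BJ)/def2-SVP in the gas phase. The blind forecast of 45.0 kcal/mol for the barrier in electronic energy above the minimum at the reactant end of the path at M06-2X/def2-TZVP//B3LYP-D3(BJ)/def2-SVP in the gas phase came out 19.4 kcal/mol too low.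

The finished ring has N9-C5 measuring 1.54 Å at the product end of the path. On the way there, the computed geometry has N9-C5 measuring 1.92 Å at the transition state. The forecast of 1.85 Å for N9-C5 came out 0.07 Å too short, which counts as a hit.

Bond orders are Wiberg bond orders in the IAO basis and charges are IAO charges, at B3LYP-D3(BJ)/def2-SVP. The nitrogen end of the new bond goes from N9 with a charge of -0.17 e at the reactant end of the path to N9 with a charge of -0.07 e at the transition state. Its carbon end goes from C5 with a charge of -0.21 e at the reactant end of the path to C5 with a charge of 0.02 e at the transition state. Around the ring, the computed geometry carries a bond order of 0.54 for N9-C5, a bond order of 1.20 for C4-C5 and a bond order of 1.27 for C3-C4. Beside these stands a bond order of 0.87 for N9-C3. N9-C5 has covered 61% of the way to its product bond order. Along the path the bonds change in one stage. The blind forecast that the transition state would be late holds: this is a late transition state.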